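`[CH3:6][OH:8].CC(C)OC[CH:5]=[O:4]`

Looking at these two molecules, which bonds change, and how high is the climb?

Begin with what sits on the reacting atoms. In the smaller molecule, C6 carries three hydrogens, H6 among them, and the hydroxyl oxygen O8, which bears H8. In the larger molecule, C5 is a carbonyl carbon, double-bonded to O4 and bearing one hydrogen. Next to C5 stands a methylene group, whose other neighbour is an ether oxygen, and the isopropyl group sits on that oxygen. The reaction as drawn is `[CH3:6][OH:8].CC(C)OC[CH:5]=[O:4]>>[CH2:6]=[O:8].CC(C)OC[CH2:5][OH:4]`. As drawn, from left to right, this step is an uncatalysed transfer of two hydrogens from an alcohol to a carbonyl group.

Two bonds form, H6-C5 and H8-O4, and two break, H6-C6 and O8-H8. C6-O8 rises to a double bond and C5-O4 drops to a single bond.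

What would one expect from the structures alone? The forecaster reasoned that separated ions would be untenable, so it expected one continuous stage through one transition state. The forecaster argued that the alcohol would yield the least stabilised carbonyl partner, so it expected an uphill step with a late transition state. The forecaster reasoned that H8 would move between two oxygens along a short, soft coordinate, while H6 would have to travel between two carbons with a stiffer motion. So it expected O8-H8 to change before H6-C5. The forecaster judged that the poor hydride-donating ability of this alcohol would weigh on the barrier, and it expected the ether oxygen near C5 to relieve that only in part.

Now the calculation: what follows is electronic energy at B3LYP-D3(BJ)/def2-SVP in the gas phase wherever nothing else is named, with each barrier counted from the complex of the two partners. By bond order is meant the Wiberg bond order in the IAO basis.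

Watch H6-C5 and H8-O4 along the path. 2% into the stretch of the path in which the bonds change, the electronic energy at B3LYP-D3(BJ)/def2-SVP in the gas phase stands at 11.4 kcal/mol above the complex of the two partners; H6-C5 is 1.89 Å long (bond order 0.06), H8-O4 is 1.62 Å long (0.11), H6-C6 is 1.11 Å long (0.89), O8-H8 is 0.97 Å long (0.77).

Where on this stretch does the transition state lie? The transition state lies at 46% of the stretch of the path in which the bonds change. The blind forecast that the transition state would be late does not hold: judged by how far the bond changes have come, the transition state is central.

How high does that saddle point stand? The computed path has a barrier in electronic energy above the complex of the two partners at B3LYP-D3(BJ)/def2-SVP in the gas phase that comes to 30.7 kcal/mol. Beside it stands a barrier in electronic energy above the complex of the two partners at ωB97M-V/def2-TZVP//B3LYP-D3(BJ)/def2-SVP in the gas phase that comes to 35.8 kcal/mol. The blind forecast of 36.0 kcal/mol for the barrier in electronic energy above the complex of the two partners at B3LYP-D3(BJ)/def2-SVP in the gas phase came out 5.3 kcal/mol too high.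

How far along are the four bonds at the transition state? At the transition state, H6-C5, H8-O4, H6-C6 and O8-H8 are about equally far along. The blind forecast that O8-H8 would change before H6-C5 along the path stays open: the calculation does not settle it. As for the shape of the path, the forecast that the path would run in one stage holds: the path has a single stage.

Now look at H6-C6 and O8-H8, the two bonds that break. 95% into the stretch of the path in which the bonds change, the electronic energy at B3LYP-D3(BJ)/def2-SVP in the gas phase stands at 13.3 kcal/mol above the complex of the two partners; H6-C5 is 1.12 Å long (bond order 0.88), H8-O4 is 0.98 Å long (0.78), H6-C6 is 1.93 Å long (0.06), O8-H8 is 1.70 Å long (0.09).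

The point at 95% of that stretch is not the path's end: its energy stands 7.5 kcal/mol above the minimum at the product end of the path. The calculation gives a reaction energy of 5.8 kcal/mol in electronic energy between the minima at the two ends of the path at B3LYP-D3(BJ)/def2-SVP in the gas phase.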